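I start with what is drawn. `C[CH:5]([C:6](=O)O)[C:4](C)(N)[CH3:1]>>C/[CH:5]=[C:4](/C)N.O=[C:6](O)[CH3:1]`. C4 carries an amino group, a plain methyl group, the methyl group labelled C1, and C5. C5 carries a hydrogen, a methyl group, C4 and C6. C6 is a carboxyl carbon, with a carbonyl oxygen and a hydroxyl group. So the amino group sits on one reacting carbon and the acid group is the next-door neighbour of that carbon's partner.

Now the right-hand side. I see two molecules. One is `C/[CH:5]=[C:4](/C)N`, which keeps the amino group on C4 and has a double bond between C4 and C5. The other is `[CH3:1][C:6](=O)O`, in which C1 is now the methyl group on C6.

I can write the changes down at once. C1-C6 forms. C4-C1 breaks. C5-C6 breaks. C4-C5 rises to a double bond. That is one bond made and two bonds cut, all in this one step. The reacting atoms C1, C4, C5 and C6 form a ring of four atoms at the transition state.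

Next I set down what a forecaster made of these structures with no calculation in hand. The forecaster reasoned that such a four-atom arrangement was thermally disfavored. The forecaster argued that a methyl group was a poor migrating group compared with hydrogen. The forecaster concluded that the barrier would be very high. The forecaster thought the amino group would push electron density toward C4 as C4-C1 stretched. The leaving methyl group was thought to carry carbanion-like character. The forecaster reasoned that this methyl group would attack the carbonyl carbon C6. The forecaster expected C5-C6 to give way only once C1 was substantially bonded to C6. A distinct second phase would then finish the cleavage and the double bond. The forecaster concluded that the path would run in two stages. The transition state should sit midway.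

Now I walk the path myself. I need my scale. The level is B3LYP-D3(BJ)/def2-SVP in the gas phase and the energies are given in electronic energy, unless something else is named; a barrier is counted from the minimum at the reactant end of the path. I also need my measure for the bonds. The bond orders are of Wiberg's kind, in the IAO basis.

Where does the transition state lie? The transition state comes at 43% of the stretch of the path in which the bonds change. I will watch three bonds at that spot: the new one to C6 and the two that must break. 43% into the stretch of the path in which the bonds change, the electronic energy at B3LYP-D3(BJ)/def2-SVP in the gas phase stands at 75.6 kcal/mol above the minimum at the reactant end of the path; C1-C6 is 1.94 Å long (bond order 0.54), C4-C1 is 2.42 Å long (0.19), C5-C6 is 1.56 Å long (0.86). The blind forecast that the transition state would be central holds: judged by how far the bond changes have come, the transition state is central.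

How high is this point from the start? The climb comes out as a barrier in electronic energy above the minimum at the reactant end of the path at B3LYP-D3(BJ)/def2-SVP in the gas phase that comes to 75.6 kcal/mol. Beside it I put a barrier in electronic energy above the minimum at the reactant end of the path at ωB97M-V/def2-TZVP//B3LYP-D3(BJ)/def2-SVP in the gas phase that comes to 79.4 kcal/mol. The blind forecast of 62.0 kcal/mol for the barrier in electronic energy above the minimum at the reactant end of the path at B3LYP-D3(BJ)/def2-SVP in the gas phase came out 13.6 kcal/mol too low.

Next I take the two bonds at C6. In what sequence do they change? C1-C6 reaches half of its change at 41% of the stretch of the path in which the bonds change, and C5-C6 reaches half of its change at 74% of that stretch. On the sequence, the blind forecast that C1-C6 would change before C5-C6 along the path holds: along the path C1-C6 changes before C5-C6. C1-C6 is further along than C5-C6 at the transition state.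

I still owe the bond to C4. What does C4-C1 do? C4-C1 reaches half of its change at 28% of the stretch of the path in which the bonds change. Along the path C5-C6 lags behind C4-C1. At the transition state, C5-C6 is less advanced than C4-C1.

That leaves the shape of the whole path. The blind forecast that the path would run in two stages does not hold: the path runs in one stage.

I go on to the same bonds near the close of the stretch. 99% into the stretch of the path in which the bonds change, the electronic energy at B3LYP-D3(BJ)/def2-SVP in the gas phase stands at 31.3 kcal/mol above the minimum at the reactant end of the path; C1-C6 is 1.51 Å long (bond order 0.98), C4-C1 is 2.80 Å long (0.01), C5-C6 is 2.27 Å long (0.15). At 99% of that stretch the path is not yet at its end: the energy there lies 20.7 kcal/mol above the minimum at the product end of the path. The step carries a reaction energy of 10.6 kcal/mol in electronic energy between the minima at the two ends of the path at B3LYP-D3(BJ)/def2-SVP in the gas phase.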